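A: The bonds to be made and broken stand in `C[C:2]([O:9][C@H:5](Oc1ccccc1)[CH:3]=[CH2:4])=[CH2:6]>>C[C:2](=[O:9])[CH2:6][CH2:4]/[CH:3]=[CH:5]\Oc1ccccc1`: C6-C4 forms and O9-C5 breaks.

B: What links those atoms in the reactant?

A: C6 is the methylene end of one alkene and C4 the methylene end of the other, and O9 joins C2 to C5. The phenoxy group stays on C5 from one end of the step to the other.

B: Which other bonds change in the drawn structures?

A: C2-O9 rises to a double bond and C6-C2 drops to a single bond. C5-C3 rises to a double bond and C3-C4 drops to a single bond. As drawn, from left to right, this step is a Claisen-type [3,3]-sigmatropic rearrangement of an allyl vinyl or allyl aryl ether, sulfide or amine.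

B: Where was the geometry found?

A: The saddle point and the minima on both sides were optimised at B3LYP-D3(BJ)/def2-SVP in gas phase. At the saddle point the reacting atoms form a ring of six atoms, in a chair. Every other level is a single point on those geometries.

B: How high is the barrier at the geometry's own level, and what do the other levels give?

A: First the convention. What follows is electronic energy at B3LYP-D3(BJ)/def2-SVP in the gas phase, with each barrier counted from the reactant at its lowest located minimum, wherever nothing else is named. The step has a 23.0 kcal/mol barrier above the reactant at its lowest located minimum, in electronic energy at B3LYP-D3(BJ)/def2-SVP in the gas phase.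

B: And B3LYP/def2-SVP?

A: Single-point energies give a 25.9 kcal/mol barrier above the reactant at its lowest located minimum, in electronic energy at B3LYP/def2-SVP//B3LYP-D3(BJ)/def2-SVP in the gas phase.

B: And ωB97X-D/def2-TZVP?

A: There the step comes out with a 30.5 kcal/mol barrier above the reactant at its lowest located minimum, in electronic energy at ωB97X-D/def2-TZVP//B3LYP-D3(BJ)/def2-SVP in the gas phase.

B: What separates the two ends of the step, level by level?

A: The calculation begins with a reaction energy that comes to -20.4 kcal/mol between the reactant and the product, each at its lowest located minimum, in electronic energy at B3LYP-D3(BJ)/def2-SVP in the gas phase. Next comes a reaction energy that comes to -18.7 kcal/mol between the reactant and the product, each at its lowest located minimum, in electronic energy at B3LYP/def2-SVP//B3LYP-D3(BJ)/def2-SVP in the gas phase. The third entry is a reaction energy that comes to -20.5 kcal/mol between the reactant and the product, each at its lowest located minimum, in electronic energy at ωB97X-D/def2-TZVP//B3LYP-D3(BJ)/def2-SVP in the gas phase.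

B: Back to the barrier. What does the dispersion term do to it?

A: At B3LYP-D3(BJ)/def2-SVP, in electronic energy, the D3(BJ) dispersion term lowers the barrier, counted from the reactant at its lowest located minimum, by 2.9 kcal/mol.

B: And how far does ωB97X-D/def2-TZVP stand from the geometry's own level?

A: Set against B3LYP-D3(BJ)/def2-SVP, ωB97X-D/def2-TZVP//B3LYP-D3(BJ)/def2-SVP raises the barrier, counted from the reactant at its lowest located minimum, by 7.5 kcal/mol; both barriers are in electronic energy in the gas phase.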